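Notes to self on this step. Start from the drawing: `C[O:5][C:7][CH2:2]OC(F)(F)F>>C[O:5]/[CH:7]=[CH:2]\OC(F)(F)F`. C7 carries a methoxy group through O5, and its only other neighbour is C2. C2 holds H2, a second hydrogen and a trifluoromethoxy group.

As drawn, from left to right, this step is a 1,2-shift of hydrogen in a singlet carbene.

What has to change is readable straight off the structures: H2-C7 forms, H2-C2 breaks, and C2-C7 rises to a double bond. O5-C7 is drawn single on both sides. Open questions: how far has H2 travelled at the saddle point, and is it closer to one carbon than the other? What happens at O5-C7? Does charge move between the two carbons? How high is the climb, and where does the step end?

Charges are IAO charges and bond orders are Wiberg bond orders in the IAO basis, at B3LYP-D3(BJ)/def2-SVP.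

Geometry comes next. In the reactant H2 is attached with H2-C2 measuring 1.10 Å at the reactant end of the path, and the product has H2-C7 measuring 1.09 Å at the product end of the path. Between these two ends the calculation locates a saddle point with a single imaginary frequency of 1347i cm-1, and its structure has 1.36 Å for H2-C7 and 1.32 Å for H2-C2 at the transition state.

How far has each bond come? H2-C7 has covered 43% of the way to its product bond order, and H2-C2 has covered 47% of the way to its product bond order. At the transition state, H2-C2 and H2-C7 are about equally far along. The saddle point is central, and along the path the bonds change in one stage.

Now the two bonds between heavy atoms: the computed structure has a C2-C7 bond order of 1.45 at the transition state and an O5-C7 bond order of 1.25.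

On to the charges, atom by atom. C7 carries 0.01 e on C7 at the reactant end of the path, then -0.08 e on C7 at the transition state. C2 carries -0.12 e on C2 at the reactant end of the path, then -0.05 e on C2 at the transition state.

That leaves the energy of the step. What follows is electronic energy at ωB97M-V/def2-TZVP on geometries from B3LYP-D3(BJ)/def2-SVP in the gas phase, with each barrier counted from the reactant at its lowest located minimum, wherever nothing else is named. The climb comes out as a barrier of 19.8 kcal/mol in electronic energy above the reactant at its lowest located minimum at ωB97M-V/def2-TZVP//B3LYP-D3(BJ)/def2-SVP in the gas phase. The step ends with a reaction energy of -45.1 kcal/mol in electronic energy between the reactant and the product, each at its lowest located minimum at ωB97M-V/def2-TZVP//B3LYP-D3(BJ)/def2-SVP in the gas phase.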